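Start with the drawing, `C[Si](C)(C)C/[CH:8]=[CH:6]/[CH2:3][O:4][C:2]#[N:5]>>C[Si](C)(C)C[C@@H:8]([CH:6]=[CH2:3])[N:5]=[C:2]=[O:4]`, and with what sits at the atoms that take part. C8 carries one hydrogen and a trimethylsilylmethyl group: a methylene carbon joined on one side to C8 and on the other to a silicon with three methyl groups. That silicon stands one carbon away from C8. C6, the other alkene carbon, carries one hydrogen and is joined to C3. C3 is a methylene carbon with two hydrogens, and it holds the oxygen O4. O4 in turn carries the cyano group, whose carbon is C2 and whose nitrogen is N5. C2 bears only O4 and N5, and N5 bears only C2. The alkene is drawn trans, with the trimethylsilylmethyl group on C8 and the methylene carbon C3 on C6 across the double bond from each other.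

The step drawn here, read from left to right, is a [3,3]-sigmatropic rearrangement of an allylic cyanate or thiocyanate to an isocyanate or isothiocyanate.

Now go through the drawing bond by bond. One bond forms and one breaks. The new bond N5-C8 joins the nitrogen end of the cyano group to the alkene carbon that holds the trimethylsilylmethyl group. O4-C3 breaks, which parts the oxygen from its methylene carbon. Four other bonds change their order as drawn. On the oxygen and nitrogen side, C2-O4 rises to a double bond, and N5-C2 drops from a triple bond to a double bond. On the carbon side, C3-C6 rises to a double bond, and C6-C8 drops to a single bond.

The alkene has therefore moved along the chain. C3 is now the terminal methylene carbon of a vinyl group, C6 is its inner carbon, and C8 is saturated. The product carries four different groups on C8: a hydrogen, the trimethylsilylmethyl group, the vinyl group and the nitrogen of the isocyanate. C8 is thus a stereocentre, drawn with one definite configuration. The trimethylsilylmethyl group has the same bonds on both sides of the arrow. At the saddle point the reacting atoms form a ring of six atoms: C8, C6, C3, O4, C2 and N5.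

At B3LYP-D3(BJ)/def2-SVP in the gas phase: electronic energies, counted from the minimum at the reactant end of the path; a bond's progress is the share made of its change in Wiberg bond order between the path's two ends.

This step's barrier is 11.4 kcal/mol and its reaction energy -27.2 kcal/mol.

At the saddle point N5-C8 measures 2.52 Å (bond order 0.14) and O4-C3 measures 2.04 Å (bond order 0.33).

At the saddle point the two forming and breaking bonds have come 38% of their way on the mean; its class, 162 steps computed alike, has a median of 38%, with eight of ten from 34% to 41%: this step lies inside that span.

Of these steps the half with a reaction energy of -29.8 kcal/mol or under has its saddle points at a median of 36%, the other half at 40%: in this class the bonds have come less far at the saddle points of the more downhill steps; this step is of the less downhill half.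

Three classes computed alike, in the order of their median reaction energies, each with that median and with the median of how far the bonds have come at its saddle points: 120 steps of the kind an epoxidation of an alkene by a peracid (the Prilezhaev reaction): -52.6 kcal/mol, 28%; this step's own class, 162 steps: -29.8 kcal/mol, 38%; 32 steps of the kind a [2+2] cycloreversion of a cyclobutanone to a ketene and an alkene: +22.7 kcal/mol, 52%.

A next step of this step's class has 4 points to allow for around the class's median: eight of ten or more of its steps keep within that; less far the more downhill that next step is.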